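`COC(=O)C[N:8]=[N+:5]=[N-:7].FC(F)(F)C[C:3]#[CH:4]`

Bonds to make: N8-C3 and N7-C4, in the reaction as drawn, `COC(=O)C[N:8]=[N+:5]=[N-:7].FC(F)(F)C[C:3]#[CH:4]>>COC(=O)C[n:8]1[n:5][n:7][cH:4][c:3]1CC(F)(F)F`. The step drawn here, read from left to right, is a 1,3-dipolar cycloaddition of an azide to an alkyne.

The azide is `COC(=O)C[N:8]=[N+:5]=[N-:7]`, methyl azidoacetate: a methyl ester whose carbon next to the carbonyl is a methylene carrying the azide chain. Reading that chain outward, N8 is bonded to the methylene, N5 in the middle carries the formal plus charge, and N7 at the end carries the formal minus charge. N8-N5 and N5-N7 are both drawn double. The alkyne is `[CH:4]#[C:3]CC(F)(F)F`, a terminal alkyne with its triple bond between C3 and C4. C4 is the end carbon and bears the hydrogen. C3 bears a methylene, and that methylene bears the trifluoromethyl group.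

Note on the pairing: the nitrogen with the substituent bonds to the alkyne carbon with the substituent, and the bare end nitrogen bonds to the carbon with the hydrogen. The product is `COC(=O)C[n:8]1[n:5][n:7][cH:4][c:3]1CC(F)(F)F`, a triazole whose five-membered ring runs N8, N5, N7, C4, C3 and carries no formal charges. N8-N5, N5-N7 and C3-C4 are all ring bonds in it, and C3-C4 is no longer triple. The two substituents stand on neighbouring ring atoms, and C4 carries the one ring hydrogen.

One level serves throughout, B3LYP-D3(BJ)/def2-SVP, and the energies are electronic; a solvent model enters by single points alone, on the geometries optimised in the gas phase; each barrier stands above the separated molecules. From the gas phase to a conductor-like polarizable continuum model of acetonitrile this step's barrier goes from 11.9 kcal/mol to 15.3 kcal/mol; that makes a shift of +3.4 kcal/mol. Looking at all 486 counted steps of this class, the same change of medium shifts the barrier by +2.0 kcal/mol in the median, and by +1.0 kcal/mol to +3.1 kcal/mol in eight of ten; this step belongs to those counted and lies above that span. Where a further step of this class comes in, add 2.0 kcal/mol to its barrier in the gas phase to estimate the one in the conductor-like model of acetonitrile, in most cases within 1.1 kcal/mol, the span's greatest distance from the median; the margin is as wide as the shift scatters in the class and says nothing of a model's accuracy; the margin of this class is larger than half of its median shift (1.1 kcal/mol against 2.0 kcal/mol): in eight of ten counted steps the barrier shifts the same way, by +1.0 kcal/mol at one end and +3.1 kcal/mol at the other. Carried out on this step, the rule gives 11.9 kcal/mol plus 2.0 kcal/mol, that is 13.9 kcal/mol, while the conductor-like model of acetonitrile gives 15.3 kcal/mol, so that 1.4 kcal/mol lies between the two, outside the margin; the barrier in the gas phase, left as it is, lies 3.4 kcal/mol from the value computed in the conductor-like model of acetonitrile.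

How often such an estimate holds was counted on some computed cases of the class; for further cases it may hold less often.

This step's gas-phase barrier is better taken from ωB97M-V/def2-TZVP, which on the same geometries gives 19.3 kcal/mol.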